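How far along its path does the saddle point of the step `CC(=O)[N-:5][N+:4](C)=[CH2:9].c1csc([C:6]#[CH:1])c1>>CC(=O)[N:5]1[N:4](C)[CH2:9][CH:1]=[C:6]1c1cccs1` lie, and where does that place it among the steps of its class?

Two bonds have to be made, C9-C1 and N5-C6, and no bond of the drawn structures breaks outright. Two further bonds change their order: C9-N4, drawn as a double bond on the left, drops to a single bond, and C1-C6, drawn as a triple bond on the left, is a double bond on the right. The step drawn here, read from left to right, is a 1,3-dipolar cycloaddition of an azomethine imine to an alkyne.

The azomethine imine is `[CH2:9]=[N+:4](C)[N-:5]C(C)=O`, a chain of C9, N4 and N5. C9 is a methylene end, with two hydrogens and no other substituent, and it is doubly bonded to N4. N4 carries the formal positive charge and a methyl group. It is singly bonded to N5, which carries the formal negative charge and an acetyl group.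

The alkyne is `[CH:1]#[C:6]c1cccs1`. Its two carbons differ as drawn: C1 is the terminal carbon and bears one hydrogen, while C6 bears a thiophene ring, joined through the ring carbon next to sulfur. The thiophene ring takes no part in the bonds that change.

Read across the arrow, the ends of the chain meet the ends of the alkyne in one particular sense: the methylene carbon C9 goes to the hydrogen-bearing C1, and the acetyl-bearing N5 goes to C6, the carbon with the thiophene ring.

The product is `CC(=O)[N:5]1[C:6](c2cccs2)=[CH:1][CH2:9][N:4]1C`. It holds a five-membered ring and carries no formal charges. Going round that ring from N5, the atoms are N4, C9, C1 and C6, and then N5 again. The two nitrogens stay bonded to each other as drawn. C1 and C6 carry the double bond of the ring: C1 keeps its hydrogen, and C6 keeps the thiophene ring and now has N5 as a neighbour. C9 keeps both hydrogens and now stands between N4 and C1. N4 keeps its methyl group and N5 its acetyl group, which places the acetyl group and the thiophene ring on neighbouring ring atoms.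

At B3LYP-D3(BJ)/def2-SVP in the gas phase: electronic energies, counted from the complex of the two partners; a bond's progress is the share made of its change in Wiberg bond order between the path's two ends. This step's barrier is 8.4 kcal/mol and its reaction energy -55.8 kcal/mol. The saddle point has C9-C1 at 2.15 Å (bond order 0.34) and N5-C6 at 2.62 Å (bond order 0.14). 23%: so far, on the mean, the two forming bonds have come at the saddle point; over 57 steps of the class, computed alike, the median is 24%, and the middle eight tenths run from 23% to 26%: this step lies at the lower edge of that span. Of these steps the half with a reaction energy of -58.7 kcal/mol or under has its saddle points at a median of 24%, the other half at 25%: in this class the two halves do not part clearly; this step is of the less downhill half. The 87 classes computed alike, cut in three by their median reaction energies: in the most downhill third (-107.9 kcal/mol to -31.5 kcal/mol) the classes' saddle points lie at a median of 27%, in the middle third at 39%, in the third at the uphill end (-9.5 kcal/mol to +39.7 kcal/mol) at 51%; this step's class, at -58.7 kcal/mol, is of the first third; for related steps textbooks know this direction, the more downhill the earlier the saddle point, as the Hammond postulate.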